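Reading the drawing before anything else: `CC[C:7]#[N+:6][CH2-:2].FC(F)(F)[CH:9]=[CH2:4]>>CC[C:7]1=[N:6][CH2:2][CH2:4][C@@H:9]1C(F)(F)F`. In `CC[C:7]#[N+:6][CH2-:2]`, C7 is triple-bonded to N6 and carries an ethyl group, while C2 is a bare methylene end with the formal negative charge. N6 has the formal positive charge. The alkene has one group, on C9, and C4 at its other end is an unsubstituted methylene. C7-C9 and C2-C4 form in the same step, C7-N6 drops from a triple to a double bond, and C9-C4 drops to a single bond. The product `CCC1=NCC[C@@H]1C(F)(F)F` has a five-membered ring.

The one change: `FC(F)(F)[CH:9]=[CH2:4]` has a trifluoromethyl group on C9, and `C1CC1[CH:9]=[CH2:4]` has a cyclopropyl group there. Either way the group sits directly on an atom that forms a new bond. The other reactant stays the same.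

The forecaster pictured C2 as the nucleophilic end of its molecule (probably a mistake, as in a nitrile ylide of this kind that end is usually the nitrile carbon, C7), with a high-lying occupied orbital that would meet the empty orbital of the alkene. The forecaster argued that the barrier should go with how low that empty orbital would lie. A trifluoromethyl group should pull density out of the alkene and lower that orbital. A cyclopropyl group should act as a mild donor and raise it. The forecaster expected the trifluoromethyl member to have the lower barrier, and it expected the size of that group at the forming C7-C9 bond to take back part of the gap.

What follows is electronic energy at ωB97M-V/def2-TZVP on geometries from B3LYP-D3(BJ)/def2-SVP in the gas phase, with each barrier counted from the separated molecules, wherever nothing else is named. The blind forecast that the trifluoromethyl member would have the lower barrier holds: the barrier in electronic energy above the separated molecules at ωB97M-V/def2-TZVP//B3LYP-D3(BJ)/def2-SVP in the gas phase for the cyclopropyl member, 6.7 kcal/mol, is higher than that for the trifluoromethyl member, 0.0 kcal/mol. Put as one difference, the barrier in electronic energy above the separated molecules at ωB97M-V/def2-TZVP//B3LYP-D3(BJ)/def2-SVP in the gas phase of the cyclopropyl member lies 6.7 kcal/mol above that of the trifluoromethyl member. As for the size of that gap, the blind forecast of 3.0 kcal/mol for the gap by which the trifluoromethyl member would lie below the other, both barriers taken in electronic energy above the separated molecules at ωB97M-V/def2-TZVP//B3LYP-D3(BJ)/def2-SVP in the gas phase, came out 3.7 kcal/mol too small.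

Now the transition states, beginning at the atom that carries the group. The bond orders are of Wiberg's kind, in the IAO basis, at B3LYP-D3(BJ)/def2-SVP. Take the trifluoromethyl member: C7-C9 has covered 18% of the way to its product bond order at the transition state of the trifluoromethyl member, and C2-C4 has covered 22% of the way to its product bond order. C2-C4 and C7-C9 are about equally far along at the transition state of the trifluoromethyl member. Then the cyclopropyl member: C7-C9 has covered 23% of the way to its product bond order at the transition state of the cyclopropyl member, and C2-C4 has covered 25% of the way to its product bond order. At the transition state of the cyclopropyl member, C2-C4 and C7-C9 are about equally far along. Across the pair, the share of its change in bond order that C2-C4 has made at the transition state of the trifluoromethyl member, 22%, and that at the transition state of the cyclopropyl member, 25%, are about the same. The transition state is early in both members.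

For where the step ends, the reaction energy in electronic energy between the separate, relaxed molecules of the two sides at ωB97M-V/def2-TZVP//B3LYP-D3(BJ)/def2-SVP in the gas phase for the cyclopropyl member, -77.7 kcal/mol, is higher than that for the trifluoromethyl member, -80.9 kcal/mol. For comparison with the barriers above, the barrier in electronic energy above the separated molecules at B3LYP-D3(BJ)/def2-SVP in the gas phase for the trifluoromethyl member, -3.3 kcal/mol, is lower than that for the cyclopropyl member, 4.1 kcal/mol.

Last, the distances themselves. C2-C4 at the transition state of the trifluoromethyl member, 2.54 Å, is longer than that bond at the transition state of the cyclopropyl member, 2.49 Å. At the atom with the varied group, C7-C9 at the transition state of the trifluoromethyl member, 2.50 Å, is longer than that bond at the transition state of the cyclopropyl member, 2.43 Å. Does the C7-C9 distance at the transition state go along with the barrier here?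

In this pair the lower barrier in electronic energy above the separated molecules at ωB97M-V/def2-TZVP//B3LYP-D3(BJ)/def2-SVP in the gas phase goes with the longer C7-C9 distance at the transition state.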